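In `C[c:3]1[n:6][n:9][n:7](-c2ccccc2)[n:1]1>>C[C:3]#[N+:1][N-:7]c1ccccc1.[N:6]#[N:9]`, no bond has to be made between atoms that start apart; the bonds to break are C3-N6 and N7-N9, and the bonds to gain order are C3-N1 and N9-N6. The step drawn here, read from left to right, is a loss of dinitrogen from a 2,5-disubstituted tetrazole to a nitrile imine. The reactant `C[c:3]1[n:6][n:9][n:7](-c2ccccc2)[n:1]1` is a single neutral molecule built on a five-membered ring of one carbon and four nitrogen atoms. Going round the ring from the carbon, the atoms run C3, N6, N9, N7 and N1, and N1 closes the ring back onto C3. C3 bears a methyl group and N7 bears a phenyl group, while N6, N9 and N1 carry no substituent. The two substituted ring atoms are therefore separated by N1 on one side and by the pair N6 and N9 on the other. The drawn ring has no formal charge on any atom. The two bonds that break are the two that tie the pair N6 and N9 to the rest of the ring, so the ring opens and one molecule gives two. The pair holds no carbon and no substituent: N9-N6 rises to a triple bond, and the pair stands as free dinitrogen, `N#N`. The atoms C3, N1 and N7 form the open chain of `C[C:3]#[N+:1][N-:7]c1ccccc1`, in which C3-N1 rises to a triple bond. In that chain C3 bears the methyl group, N1 carries a formal positive charge, and N7 bears the phenyl group and a formal negative charge. The bonds within the methyl and phenyl groups are unchanged from reactant to product. B3LYP-D3(BJ)/def2-SVP for energies, geometries and harmonic frequencies alike, an ideal gas at 298.15 K and 1 atm; in this class one molecule passes through the saddle point, and barriers count from the minimum at the reactant end of the path. The Gibbs free energy of activation is the electronic barrier plus the changes in zero-point energy and thermal enthalpy, plus the entropy term, which is minus the temperature times the change in entropy. The barrier goes from 39.3 kcal/mol in electronic energy to 35.0 kcal/mol in free energy: by -4.3 kcal/mol. The entropy term alone comes to -1.3 kcal/mol: a single molecule keeps its translation and nearly all its rotation on the way to the saddle point. Over 56 counted reactions of the class: a median of -4.3 kcal/mol, -4.9 kcal/mol to -3.9 kcal/mol for four in five; here it lies inside that range. Taking 4.3 kcal/mol off the electronic barrier of each of these reactions gave the one in free energy to within 0.6 kcal/mol in at least four cases in five: the margin to keep. Here: 35.0 kcal/mol with the median correction, 35.0 kcal/mol by the calculation: 0.0 kcal/mol apart, inside the margin.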